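Which groups sit at the reacting atoms of `C#[C:5][C:1](=O)O.N[CH:6]=[O:4]>>C#[C:5][CH:6](N)[O:4][C:1](=O)O`? In the acid, C1 is the carboxyl carbon, bearing a carbonyl oxygen and a hydroxyl group. C5 is the internal carbon of the terminal alkyne and is bonded directly to C1. In formamide, C6 is the carbonyl carbon, bearing an amino group and a hydrogen, and O4 is its carbonyl oxygen.

A carbon-carbon bond forms, a carbon-oxygen bond forms, a carbon-carbon bond breaks and a carbon-oxygen double bond becomes a single bond: this pattern the step shares with the other members of its class, steps that start from two molecules, all from a public data set, all recomputed at one level. In the steps of one class the same bonds change and the same ones share an atom; the members have at most 10 non-hydrogen atoms.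

Which atoms do these changes connect? C5-C6 forms, joining the alkyne carbon of the acid to the carbonyl carbon of formamide. C1-O4 forms, joining the carboxyl carbon to the carbonyl oxygen of formamide. C1-C5 breaks, and C6-O4 drops to a single bond.

What shape do the reacting atoms take at the saddle point? There they form a ring of four atoms.

What is new in the product, `C#[C:5][CH:6](N)[O:4][C:1](=O)O`? The carboxyl group has passed from carbon to oxygen. C6 is now a saturated carbon bearing the alkyne, the amino group, a hydrogen and O4. O4 is an ether-type oxygen between C6 and C1, and C1 bears three oxygens, the group of a carbonic acid monoester.

In this class two molecules meet at the saddle point; its barriers here are measured from the separated molecules, at B3LYP-D3(BJ)/def2-SVP, on that level's own geometries and harmonic frequencies, each gas ideal at 1 atm, 298.15 K. A free energy of activation holds more than the electronic barrier: the changes in zero-point energy and thermal enthalpy, and the entropy change times minus the temperature. In free energy the barrier of this step reads 75.5 kcal/mol, in electronic energy 62.5 kcal/mol: they differ by the correction, +13.0 kcal/mol. At the saddle point the two partners travel and tumble as one body; the free motion that is lost shows in the entropy term, +13.2 kcal/mol by itself. Among 72 steps of this class the correction runs from +11.1 kcal/mol to +15.2 kcal/mol in four cases of five, with +13.2 kcal/mol as its median; the step told here lies inside that range. For a further step of the class: its electronic barrier plus 13.2 kcal/mol, margin 2.1 kcal/mol: enough in at least four of five counted steps. On this step the rule predicts 75.7 kcal/mol, the calculation finds 75.5 kcal/mol, 0.2 kcal/mol away, inside the margin.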